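Student: In `[CH:5]#[N+:7][S-:9].CCS(=O)(=O)[C:6]#[N:2]>>CCS(=O)(=O)[c:6]1[s:9][n:7][cH:5][n:2]1`, which bonds have to be made and broken, and what can I carry from this step to a further one?

Tutor: The bonds to be made are C5-N2 and S9-C6. The first joins the carbon end of one molecule to the nitrogen end of the other, and the second joins the sulfur end to the cyano carbon. The bonds to be given up are one of the three links in C5-N7 and one of the three in N2-C6: each is triple on the left and double in a drawing of the ring with localised bonds. As drawn, from left to right, this step is a 1,3-dipolar cycloaddition of a nitrile sulfide to a cyano group. Take the left side one molecule at a time. The nitrile sulfide is a chain of three heavy atoms, C5, N7 and S9, with a formal positive charge on N7 and a formal negative charge on S9. C5 bears a hydrogen. The partner is ethanesulfonyl cyanide, whose cyano group consists of C6 and N2. C6 bears the ethylsulfonyl group, attached through its sulfur, and N2 is the terminal atom of the cyano group. On the right stands a single molecule, a thiadiazole, with a five-membered ring of S9, N7, C5, N2 and C6. C5 and C6 are its two ring carbons, with N2 between them. Every atom of that ring is drawn with zero formal charge. The level is B3LYP-D3(BJ)/def2-SVP in the gas phase, for geometries and harmonic frequencies too; in this class two molecules become one; a reaction energy here is the product side's energy less the reactant side's, taken between the separate, relaxed molecules of the two sides. This step's reaction energy is -64.2 kcal/mol in electronic energy and -59.3 kcal/mol with zero-point energy: a correction of +4.9 kcal/mol. Every vibration keeps some energy even at absolute zero, its zero-point energy; two molecules end as one, so free motion has turned into further vibrations, and the product side holds more zero-point energy. Over 22,029 computed steps of every class in which two molecules become one (up to 28 non-hydrogen atoms), the corrections have their median at +4.5 kcal/mol; +3.4 kcal/mol to +5.6 kcal/mol holds four in five; so a step of no known class is estimated by its electronic reaction energy plus 4.5 kcal/mol, with 1.1 kcal/mol as the margin. That margin comes from the classes counted, most of them cycloadditions, and holds less often outside them. The 61 steps counted for this class have their median correction at +3.7 kcal/mol, and four in five of the corrections lie between +3.4 kcal/mol and +4.9 kcal/mol; this step's own correction lies at the upper end of that range. The reaction energy with zero-point energy of a further step of this class is estimated by its electronic reaction energy plus 3.7 kcal/mol, the margin being 1.2 kcal/mol (how far that range reaches from its median); neither margin says how accurate a reaction energy is at this level: each measures the spread of the correction. For this step the count of molecules alone leads to -59.7 kcal/mol, the calculation to -59.3 kcal/mol: a gap of 0.4 kcal/mol, inside the count's margin of 1.1 kcal/mol. The class's rule yields -64.2 kcal/mol plus 3.7 kcal/mol, that is -60.5 kcal/mol, and leaves 1.2 kcal/mol to the computed -59.3 kcal/mol: inside the class's margin of 1.2 kcal/mol; of the two the rule by the count of molecules lands nearer.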